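Which bonds have to be broken and made in `CC[C:8]1=[CH:10][CH:6]=[CH:3][CH2:9][S:5](=O)(=O)[CH2:4]1>>CC[C:8](/[CH:10]=[CH:6]\[CH:3]=[CH2:9])=[CH2:4].O=[S:5]=O`, and what does the calculation say of its barrier?

The step drawn here, read from left to right, is a cheletropic loss of sulfur dioxide from a 2,7-dihydrothiepine 1,1-dioxide to a hexa-1,3,5-triene whose middle double bond is cis along the chain.

C9-S5 and C4-S5 have to break, and both are bonds from S5 to a ring carbon. The reactant is a ring of seven atoms, with S5, C9, C3, C6, C10, C8 and C4 in that order around it. S5 carries two doubly bonded oxygens, and its ring neighbours C9 and C4 are methylene carbons with two hydrogens each. C8 carries the ethyl group and is drawn double to C10, C6 is drawn double to C3, and C3, C6 and C10 carry one hydrogen each. In the same step C9-C3 rises to a double bond, C6-C10 rises to a double bond and C8-C4 rises to a double bond, and C3-C6 drops to a single bond and C10-C8 drops to a single bond. The new organic product is an open chain with C4 and C9 as its methylene ends, and S5 now bears its two oxygens alone, as sulfur dioxide.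

In this class one molecule passes through the saddle point; its barriers here are measured from the reactant at its lowest located minimum, at B3LYP-D3(BJ)/def2-SVP, on that level's own geometries and harmonic frequencies, the gas ideal at 1 atm, 298.15 K. Zero-point energy, thermal enthalpy and entropy all change on the way up; the first two changes, and minus the temperature times the third, make the electronic barrier a free energy of activation. This step's barrier is 20.6 kcal/mol in electronic energy and 16.8 kcal/mol in free energy: a correction of -3.8 kcal/mol. The entropy term alone comes to -1.7 kcal/mol: a single molecule keeps its translation and nearly all its rotation on the way to the saddle point. The class is counted over 109 steps: their median correction is -4.0 kcal/mol, and four in five of them fall between -4.7 kcal/mol and -3.1 kcal/mol; the step told here lies inside that range. On a further step of the class take 4.0 kcal/mol off the electronic barrier and keep a margin of 0.9 kcal/mol: that held in at least four of five counted steps. Checked on this step itself: 16.6 kcal/mol from the rule, 16.8 kcal/mol from the calculation, a distance of 0.2 kcal/mol, inside the margin. With the geometries unchanged, a better level, ωB97M-V/def2-TZVP, gives this step an electronic barrier of 37.3 kcal/mol.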